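I start where the forecaster started, with the structures alone. The reactant is `C/N=[C:1](/C)[CH2:9][CH:8]1C[O:4]1`, an imine carbon C1 tied through the methylene C9 to an epoxide carbon C8. The product is `C/N=[C:1](/C)[O:4]C[CH:8]=[CH2:9]`. I read off the changes. C1-O4 forms. C9-C1 breaks. C8-O4 breaks. C8 and C9, drawn single in the reactant, are drawn as a double bond in the product. The reacting atoms C1, C9, C8 and O4 close a ring of four atoms at the saddle point.

The forecaster reasoned that a shift through such a small ring should be difficult. It reasoned that O4 would have to come at C1 almost side-on to the bond that is being cut, which it thought a poor arrangement for overlap. The forecaster thought that some things should ease the cost: the opening of the epoxide, an imine carbon that could take up the oxygen lone pair, and the alkene that would come out of C8 and C9. On balance it expected a high barrier all the same. For the geometry, the forecaster argued that the epoxide bond should be stretched considerably, since it judged this cleavage to be the easiest motion. It expected the new bond to O4 to be still long, since the carbon-carbon cleavage would trail. The forecaster pictured the bond changes as roughly midway, and it guessed a central transition state.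

Now I go through the calculation item by item. Geometry comes before energy. I take the new bond. The optimised saddle point has C1-O4 at 2.07 Å at the transition state, against C1-O4 at 1.37 Å at the product end of the path. The blind forecast of 2.00 Å for C1-O4 at the transition state came out 0.07 Å too short, which counts as a hit.

Next the epoxide bond. It starts with C8-O4 at 1.42 Å at the reactant end of the path, and the saddle point shows C8-O4 at 2.04 Å at the transition state. On this distance, the forecast of 1.90 Å for C8-O4 came out 0.14 Å too short, which counts as a hit.

The carbon-carbon bond I note as well: C9-C1 at 1.52 Å at the reactant end of the path, then C9-C1 at 1.98 Å at the transition state. The vibration at the saddle point is a single imaginary frequency of 695i cm-1. Which stretch carries it? Of the stretching of the three forming and breaking bonds in the imaginary mode, C9-C1 makes up 58%.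

How far has each bond come? I need a convention here: by bond order is meant the Wiberg bond order in the IAO basis, by charge the IAO charge, at B3LYP-D3(BJ)/def2-SVP. Then I take the bonds one at a time. C8-O4 stands at 70% of its change in bond order at the transition state. C9-C1 stands at 55% of its change in bond order. C1-O4 stands at 28% of its change in bond order. The alkene in the making shows a C8-C9 bond order of 1.41. As for the sequence, along the path C8-O4 changes before C1-O4, and the path has a single stage. I also look at the oxygen that migrates: it carries -0.41 e on O4 at the reactant end of the path and -0.57 e on O4 at the transition state. Its new partner carries 0.16 e on C1 at the reactant end of the path and 0.31 e on C1 at the transition state. Now I average the bonds: on average the three forming and breaking bonds stand at 51% of their change in bond order. That brings me to the place of the saddle point on the path. The blind forecast that the transition state would be central holds: the transition state is central.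

Energy is what remains. I fix the convention once: the level is M06-2X/def2-TZVP//B3LYP-D3(BJ)/def2-SVP in the gas phase and the energies are given in electronic energy, unless something else is named; a barrier is counted from the minimum at the reactant end of the path. The two ends of the path are separated by a -8.9 kcal/mol reaction energy in electronic energy between the minima at the two ends of the path at M06-2X/def2-TZVP//B3LYP-D3(BJ)/def2-SVP in the gas phase. For the climb I check the other methods too. One gives a barrier of 60.6 kcal/mol in electronic energy above the minimum at the reactant end of the path at B3LYP-D3(BJ)/def2-SVP in the gas phase. Another gives a barrier of 67.6 kcal/mol in electronic energy above the minimum at the reactant end of the path at ωB97M-V/def2-TZVP//B3LYP-D3(BJ)/def2-SVP in the gas phase. The value I commit to is a barrier of 70.8 kcal/mol in electronic energy above the minimum at the reactant end of the path at M06-2X/def2-TZVP//B3LYP-D3(BJ)/def2-SVP in the gas phase. The blind forecast of 48.0 kcal/mol for the barrier in electronic energy above the minimum at the reactant end of the path at M06-2X/def2-TZVP//B3LYP-D3(BJ)/def2-SVP in the gas phase came out 22.8 kcal/mol too low.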